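I start with the ring of atoms in which the bonds change, and I read it from the reaction: `F/[CH:2]=[CH:1]/[CH:7]=[CH2:3].C[C:8](C=O)=[CH2:6]>>C[C@:8]1(C=O)[CH2:3][CH:7]=[CH:1][C@H:2](F)[CH2:6]1`. At the saddle point the reacting atoms form a ring of six: C3, C7, C1, C2, C6 and C8. The step drawn here, read from left to right, is a Diels-Alder reaction. Fluorine stands on C2. C8 carries a methyl group and the formyl group. C3-C8 forms. C2-C6 forms. C7-C1 rises to a double bond. C3-C7 and C1-C2 each drop to a single bond. C8-C6 drops to a single bond as well. The shape at the saddle point is exo, with the formyl group s-cis to the reacting C8-C6 double bond.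

The structures are settled once: the saddle point and the minima on both sides were optimised at B3LYP-D3(BJ)/def2-SVP. Every other level here is a single point on those structures. Two questions stay open. How high is the barrier? How far does the number differ from level to level?

The setting, unless another is named: electronic energy, B3LYP-D3(BJ)/def2-SVP, the gas phase, with a barrier measured from the separated molecules. On its own structures, the calculation puts the step at a barrier of 13.1 kcal/mol above the separated molecules, in electronic energy at B3LYP-D3(BJ)/def2-SVP in the gas phase. Now I keep that functional and change the basis set. I write down a barrier of 17.1 kcal/mol above the separated molecules, in electronic energy at B3LYP-D3(BJ)/def2-TZVP//B3LYP-D3(BJ)/def2-SVP in the gas phase. Then another functional comes in. The step now carries a barrier of 14.3 kcal/mol above the separated molecules, in electronic energy at PBE0-D3(BJ)/def2-TZVP//B3LYP-D3(BJ)/def2-SVP in the gas phase. A third functional returns a barrier of 19.0 kcal/mol above the separated molecules, in electronic energy at M06-2X/def2-TZVP//B3LYP-D3(BJ)/def2-SVP in the gas phase. With a fourth, I note a barrier of 20.1 kcal/mol above the separated molecules, in electronic energy at ωB97M-V/def2-TZVP//B3LYP-D3(BJ)/def2-SVP in the gas phase. The last level on my list yields a barrier of 17.1 kcal/mol above the separated molecules, in electronic energy at ωB97X-D/def2-SVP//B3LYP-D3(BJ)/def2-SVP in the gas phase.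

Now the reaction energies. I take the levels in the same order. I begin with a -41.5 kcal/mol reaction energy between the separate, relaxed molecules of the two sides, in electronic energy at B3LYP-D3(BJ)/def2-SVP in the gas phase. Next I write down a -34.6 kcal/mol reaction energy between the separate, relaxed molecules of the two sides, in electronic energy at B3LYP-D3(BJ)/def2-TZVP//B3LYP-D3(BJ)/def2-SVP in the gas phase. The step then carries a -45.4 kcal/mol reaction energy between the separate, relaxed molecules of the two sides, in electronic energy at PBE0-D3(BJ)/def2-TZVP//B3LYP-D3(BJ)/def2-SVP in the gas phase. After that I note a -42.1 kcal/mol reaction energy between the separate, relaxed molecules of the two sides, in electronic energy at M06-2X/def2-TZVP//B3LYP-D3(BJ)/def2-SVP in the gas phase. The next entry is a -44.4 kcal/mol reaction energy between the separate, relaxed molecules of the two sides, in electronic energy at ωB97M-V/def2-TZVP//B3LYP-D3(BJ)/def2-SVP in the gas phase. I close this list with a -49.2 kcal/mol reaction energy between the separate, relaxed molecules of the two sides, in electronic energy at ωB97X-D/def2-SVP//B3LYP-D3(BJ)/def2-SVP in the gas phase.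

How far does each level stand from the geometry's own? I go through them one at a time. I start with the change of basis set: with B3LYP-D3(BJ)/def2-SVP as the reference, B3LYP-D3(BJ)/def2-TZVP//B3LYP-D3(BJ)/def2-SVP gives a barrier, counted from the separated molecules, that is 4.0 kcal/mol higher, in electronic energy in the gas phase. On to the next one: with B3LYP-D3(BJ)/def2-SVP as the reference, PBE0-D3(BJ)/def2-TZVP//B3LYP-D3(BJ)/def2-SVP gives a barrier, counted from the separated molecules, that is 1.2 kcal/mol higher, in electronic energy in the gas phase. I continue: with B3LYP-D3(BJ)/def2-SVP as the reference, M06-2X/def2-TZVP//B3LYP-D3(BJ)/def2-SVP gives a barrier, counted from the separated molecules, that is 5.9 kcal/mol higher, in electronic energy in the gas phase. Then this step has one more entry of the same kind: with B3LYP-D3(BJ)/def2-SVP as the reference, ωB97M-V/def2-TZVP//B3LYP-D3(BJ)/def2-SVP gives a barrier, counted from the separated molecules, that is 7.0 kcal/mol higher, in electronic energy in the gas phase. I finish the list: with B3LYP-D3(BJ)/def2-SVP as the reference, ωB97X-D/def2-SVP//B3LYP-D3(BJ)/def2-SVP gives a barrier, counted from the separated molecules, that is 4.0 kcal/mol higher, in electronic energy in the gas phase.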